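How does this diene react with this thiocarbonyl compound, and what should I allow for when I quote its barrier?

Let us begin with the groups at the reacting atoms in `C/[CH:7]=[CH:4]/[CH:6]=[CH:8]/C.C1CC1[C:5](C1CC1)=[S:9]>>C[C@H:7]1[CH:4]=[CH:6][C@@H:8](C)[S:9][C:5]1(C1CC1)C1CC1`: each end of the diene, C7 and C8, bears a methyl group and a hydrogen, and C5 bears two cyclopropyl rings beside its double bond to S9.

As drawn, from left to right, this step is a hetero-Diels-Alder reaction of a diene with a thiocarbonyl compound.

Take the two molecules in turn. The diene `C/[CH:7]=[CH:4]/[CH:6]=[CH:8]/C` is a chain of six carbons with C7-C4 and C6-C8 as its double bonds and C4-C6 as the single bond that links them. The partner `[S:9]=[C:5](C1CC1)C1CC1` offers C5-S9 as its double bond. C7-C5 forms, joining carbon to carbon, and C8-S9 forms, joining carbon to sulfur. C5-S9 drops to a single bond. C7-C4 drops to a single bond, C6-C8 drops to a single bond, and C4-C6 rises to a double bond. The product `C[C@@H:8]1[CH:6]=[CH:4][C@H:7](C)[C:5](C2CC2)(C2CC2)[S:9]1` holds a new six-membered ring with one sulfur atom and one carbon-carbon double bond; C5 now bears S9, C7 and both cyclopropyl rings, and S9 bears C5 and C8.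

Counted from the separated molecules: electronic energies, gas phase, geometries from B3LYP-D3(BJ)/def2-SVP throughout.

+3.9 kcal/mol: by so much this step's barrier moves from B3LYP-D3(BJ)/def2-SVP, 10.5 kcal/mol, to B3LYP-D3(BJ)/def2-TZVP, 14.4 kcal/mol.

Eight of ten of the 148 steps of its class computed alike show a move between +2.6 kcal/mol and +4.5 kcal/mol, with a median of +3.6 kcal/mol: this step lies inside that span.

For a next step computed alike, put the B3LYP-D3(BJ)/def2-TZVP barrier at the B3LYP-D3(BJ)/def2-SVP barrier plus the class's median, allowance 1.0 kcal/mol: among the steps counted the allowance covered eight of ten or more.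

Before anything is added, this step's two barriers stand 3.9 kcal/mol apart; counting the median in, the sum is 14.1 kcal/mol, the distance 0.3 kcal/mol: within the allowance.

This step belongs to the 148 steps counted.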